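`c1ccccc1S(=O)(=O)Nc1ccc(/[NH+:7]=[C:8](\C)c2ccc(cc2)F)c(C)c1.[c:5]1([cH:4]cc[nH:6]1)C.c1(OP([O-])(Oc2ccccc2)=O)ccccc1`

Student: How high is the barrier for making the C8-C4 bond in `c1ccccc1S(=O)(=O)Nc1ccc(/[NH+:7]=[C:8](\C)c2ccc(cc2)F)c(C)c1.[c:5]1([cH:4]cc[nH:6]1)C.c1(OP([O-])(Oc2ccccc2)=O)ccccc1>>c1c(ccc([NH:7][C@@:8](c2ccc(cc2)F)([C@@H:4]2C=C[NH+:6]=[C:5]2C)C)c1C)NS(=O)(c1ccccc1)=O.c1ccccc1OP([O-])(=O)Oc1ccccc1`, and how long is that bond at the transition state?

Tutor: The forecaster reasoned at once that the ring carbon C4 of the pyrrole would attack C8 of the substrate and leave a cationic ring. It then looked for what would make this attack costly. It reasoned that a quaternary centre at C8 would raise the barrier. It argued that the fluorophenyl group and the aryl group on N7 should both spread the positive charge and make C8 a poorer electrophile. It thought that attack at a beta position should be less favourable than attack at an alpha position. It expected the methyl group on C5 to give some help to the developing cation. It expected the tight pairing of iminium and phosphate to be strongly stabilised. It reasoned that moving charge away from N7 toward the ring would cost energy, and that the phosphate would repay this only in part. It expected entropy to add a further cost. It judged that giving up the ring's aromatic character would make the transition state fairly late. It argued that the polar pairing would allow a moderately long forming bond. It guessed one value for the barrier and one for the C8-C4 distance.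

Now look at the drawing with me. C8-C4 forms, C8-N7 drops to a single bond, C4-C5 falls to a single bond, and C5-N6 turns into a double bond. The diphenyl phosphate stands unchanged on both sides. As drawn, the step is an addition of an indole or pyrrole to an iminium ion, with a phosphate beside both.

Now the energies. The source of both geometries and energies is OrbMol v2, which is a neural network potential. Gas-phase free energy (1 atm, 298 K, low modes treated after Grimme) is meant, counted from the reactant-side minimum, unless noted; at the reactant end the molecules lie together as one complex. For this step the calculation gives a barrier of 21.5 kcal/mol. The blind forecast of 18.5 kcal/mol for the barrier ended up 3.0 kcal/mol too low. Next comes a reaction energy of 19.3 kcal/mol from start to end of the path, with the products together as an ion pair. The path was traced from a single initial conformer.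

Let us turn to the bonds themselves. Bond orders are of Wiberg's kind, taken from GFN2-xTB. The new bond comes with a C8-C4 bond order of 0.51 in the transition state, and the bond to nitrogen beside it shows a C8-N7 bond order of 1.24. Inside the ring stand a C4-C5 bond order of 1.18 and a C5-N6 bond order of 1.46.

That leaves your second question, the distance. The optimised structures give C8-C4 measuring 1.62 Å in the path's last minimum and a C8-C4 distance of 1.90 Å at the saddle point. The forecast of 2.12 Å for C8-C4 was 0.22 Å too long. The potential stands in for ωB97M-V/def2-TZVPD. To match DFT on steps of this kind, the energy of the saddle point was raised by four tenths of a kcal/mol.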